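`[H]/[N:1]=[C:2](\C)[CH2:5][CH:7](O)[OH:4]`

Notes to self. The ring in which everything changes runs N1, C2, C5, C7, O4, H4: at the saddle point the reacting atoms form a ring of six atoms. The starting molecule is `[H]/[N:1]=[C:2](\C)[CH2:5][CH:7](O)[OH:4]`. It has an imine nitrogen N1 doubly bonded to C2, a methylene C5 next to C2, and C7 carrying two hydroxyl groups, one of which is O4 with its hydrogen H4.

Reading the step off the drawing `[H]/[N:1]=[C:2](\C)[CH2:5][CH:7](O)[OH:4]>>O[CH:7]=[O:4].C[C:2]([NH2:1])=[CH2:5]`: N1-H4 forms, H4-O4 breaks and C5-C7 breaks. C7-O4 rises to a double bond, C2-C5 rises to a double bond, and C2-N1 drops to a single bond. The molecule splits into two pieces, `O=CO` and `C=C(C)N`.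

The saddle point and the minima on both sides of it were optimised at B3LYP-D3(BJ)/def2-SVP in the gas phase. The other three levels are single points on those geometries.

Questions to keep open. How high is the barrier for this fragmentation? How far does the number differ when the level is changed? What does leaving out the dispersion term do, and what do the two triple-zeta levels do?

Convention before any energy: what follows is electronic energy at B3LYP-D3(BJ)/def2-SVP in the gas phase wherever nothing else is named, with each barrier counted from the minimum at the reactant end of the path.

Shifts come ahead of the absolute values, taken from the geometry's own level. For the level that has the same basis set, going from B3LYP-D3(BJ)/def2-SVP to B3LYP/def2-SVP//B3LYP-D3(BJ)/def2-SVP, in electronic energy in the gas phase, moves the barrier, counted from the minimum at the reactant end of the path, by 0.3 kcal/mol, which counts as about the same. Next level in the row: going from B3LYP-D3(BJ)/def2-SVP to M06-2X/def2-TZVP//B3LYP-D3(BJ)/def2-SVP, in electronic energy in the gas phase, raises the barrier, counted from the minimum at the reactant end of the path, by 4.7 kcal/mol. And for the remaining one, going from B3LYP-D3(BJ)/def2-SVP to ωB97M-V/def2-TZVP//B3LYP-D3(BJ)/def2-SVP, in electronic energy in the gas phase, raises the barrier, counted from the minimum at the reactant end of the path, by 4.6 kcal/mol.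

Now the barriers themselves, in the same row of levels. For this saddle point, the barrier in electronic energy above the minimum at the reactant end of the path in the gas phase, always with the saddle point and the minima on both sides as optimised at B3LYP-D3(BJ)/def2-SVP, comes to 25.4 kcal/mol at B3LYP-D3(BJ)/def2-SVP, 25.8 kcal/mol at B3LYP/def2-SVP, 30.1 kcal/mol at M06-2X/def2-TZVP and 30.1 kcal/mol at ωB97M-V/def2-TZVP.

The reaction energies get their own paragraph. At the geometry's own level the step has a reaction energy of 4.5 kcal/mol in electronic energy between the minima at the two ends of the path at B3LYP-D3(BJ)/def2-SVP in the gas phase. The single points then give a reaction energy of 4.0 kcal/mol in electronic energy between the minima at the two ends of the path at B3LYP/def2-SVP//B3LYP-D3(BJ)/def2-SVP in the gas phase. After that comes a reaction energy of 5.8 kcal/mol in electronic energy between the minima at the two ends of the path at M06-2X/def2-TZVP//B3LYP-D3(BJ)/def2-SVP in the gas phase. The row closes with a reaction energy of 5.8 kcal/mol in electronic energy between the minima at the two ends of the path at ωB97M-V/def2-TZVP//B3LYP-D3(BJ)/def2-SVP in the gas phase.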